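`C=C[N:9]=[N+:8]=[N-:6].FC(F)(F)OC[C:2]#[CH:3]>>C=C[n:9]1[n:8][n:6][c:2](COC(F)(F)F)[cH:3]1`

`C=C[N:9]=[N+:8]=[N-:6].CCCC[C:2]#[CH:3]>>C=C[n:9]1[n:8][n:6][c:2](CCCC)[cH:3]1`

One class holds both reactions shown: taken from left to right as drawn, either one is a 1,3-dipolar cycloaddition of an azide to an alkyne.

One group differs between the two reactions: the trifluoromethoxy member has a trifluoromethoxy group where the propyl member has a propyl group. Two molecules stand on the left-hand side of each reaction. One of them, vinyl azide, is common to both reactions: its three nitrogens form a chain, with N9 bonded to the vinyl group, then N8, then the end nitrogen N6. The other is a terminal alkyne: C3 is the end carbon with its hydrogen, and C2, triple-bonded to C3, carries a methylene carbon. A single molecule stands on the right-hand side of each reaction, a triazole whose five-membered ring holds N9, N8, N6, C2 and C3 in that order. Two bonds are new there: N9-C3 forms and N6-C2 forms. The drawing shows no bond broken outright. The azide chain is gone as drawn, and so is the triple bond, with C2 and C3 now ring neighbours. The changed group is bonded to the methylene carbon on both sides, so it stands next to C2, an atom whose bonds change, and on none of those atoms itself.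

Lower means further towards the negative; at 1.0 kcal/mol or less apart, two reaction energies are too close to call; the structures of reactants and products were optimised once, at B3LYP-D3(BJ)/def2-SVP, and both levels use them; right-hand side less left-hand side, taken between the separate, relaxed molecules of the two sides: that is either member's reaction energy; the reaction energies compared are electronic ones, for the gas phase.

The reaction energies at B3LYP-D3(BJ)/def2-SVP are -74.7 kcal/mol (the trifluoromethoxy member) and -71.7 kcal/mol (the propyl member); the two differ by 3.0 kcal/mol, with the trifluoromethoxy member the lower.

At ωB97M-V/def2-TZVP, -74.7 kcal/mol is computed as the reaction energy of the trifluoromethoxy member, -72.0 kcal/mol as that of the propyl member; the difference comes to 2.7 kcal/mol, and the lower value belongs to the trifluoromethoxy member.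

On paper, the propyl member's reaction forwards and the trifluoromethoxy member's backwards add up to an exchange, whose energy is the propyl member's reaction energy less the trifluoromethoxy member's.

As the level changes, the trifluoromethoxy member's reaction energy shifts by 0.0 kcal/mol, the propyl member's by -0.3 kcal/mol; the difference between the two changes by 0.3 kcal/mol, from +3.0 kcal/mol to +2.7 kcal/mol.

Within the class (697 counted pairs from 504 reactions), one reaction energy shifts by 0.6 kcal/mol and a pair's difference by 0.4 kcal/mol (median sizes); in eight pairs out of ten the difference changes by 0.8 kcal/mol at most; 438 pairs can be ranked at B3LYP-D3(BJ)/def2-SVP, and at ωB97M-V/def2-TZVP the ranking is unchanged in 398, reversed in none and lost, as too close, in 40; this pair was itself counted for the class.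

On a further pair from this class, no correction is applied: the difference at B3LYP-D3(BJ)/def2-SVP is taken over at ωB97M-V/def2-TZVP, and eight times out of ten that misses by 0.8 kcal/mol or less; in 398 of the 438 ranked pairs the lower member stays the same; one reaction energy alone shifts by 0.6 kcal/mol in the median, more than the 0.4 kcal/mol of a difference but short of double; the counts compare one setting with the other and give no verdict on either level.

This pair's own difference changes by 0.3 kcal/mol between the two settings, within the rule's 0.8 kcal/mol; the ranking is the same both times: the trifluoromethoxy member lies lower at B3LYP-D3(BJ)/def2-SVP and at ωB97M-V/def2-TZVP.

How often such an estimate holds was counted on some computed cases of the class; for further cases it may hold less often.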